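`CC[C@H:6]([O:9][CH3:1])[CH3:4]`

Two bonds have to break and one has to form. C1-H1 breaks at the methoxy carbon, C6-C4 breaks between the carbon that bears the oxygen and its methyl group, and C4-H1 forms. The departing methyl group takes a hydrogen from the other side of the oxygen and leaves as methane.

What does that do to the rest of the molecule? The reactant is `CC[C@H:6]([O:9][CH3:1])[CH3:4]`, an ether in which O9 links C1 and C6. Once H1 and C4 are gone, the drawn product `CC[CH:6]=[O+:9][CH2-:1]` carries a formal negative charge on C1 and a formal positive charge on O9, and C6-O9 rises to a double bond. The second product is `[CH4:4]`. The whole step reads `CC[C@H:6]([O:9][CH3:1])[CH3:4]>>CC[CH:6]=[O+:9][CH2-:1].[CH4:4]`.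

Where do the structures come from? The saddle point and the minima on both sides of it were optimised at B3LYP-D3(BJ)/def2-SVP in the gas phase. The other two levels are single points on those same optimised structures.

How high is the barrier, and how far does the number differ from one level to another? A convention is needed to begin with: unless something else is named, an energy here is an electronic energy at B3LYP-D3(BJ)/def2-SVP in the gas phase, and a barrier is counted from the minimum at the reactant end of the path.

At the geometry's own level the calculation finds a barrier of 87.8 kcal/mol in electronic energy above the minimum at the reactant end of the path at B3LYP-D3(BJ)/def2-SVP in the gas phase. The energy between the two ends of the path is a reaction energy of 67.2 kcal/mol in electronic energy between the minima at the two ends of the path at B3LYP-D3(BJ)/def2-SVP in the gas phase.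

What does the next level give on the same structures? The single points yield a barrier of 95.2 kcal/mol in electronic energy above the minimum at the reactant end of the path at M06-2X/def2-TZVP//B3LYP-D3(BJ)/def2-SVP in the gas phase. Beside it stands a reaction energy of 74.8 kcal/mol in electronic energy between the minima at the two ends of the path at M06-2X/def2-TZVP//B3LYP-D3(BJ)/def2-SVP in the gas phase. As for the shift, going from B3LYP-D3(BJ)/def2-SVP to M06-2X/def2-TZVP//B3LYP-D3(BJ)/def2-SVP, in electronic energy in the gas phase, raises the barrier, counted from the minimum at the reactant end of the path, by 7.4 kcal/mol.

And the third level? Here the step has a barrier of 95.3 kcal/mol in electronic energy above the minimum at the reactant end of the path at ωB97M-V/def2-TZVP//B3LYP-D3(BJ)/def2-SVP in the gas phase, with a reaction energy of 76.3 kcal/mol in electronic energy between the minima at the two ends of the path at ωB97M-V/def2-TZVP//B3LYP-D3(BJ)/def2-SVP in the gas phase. Against the geometry's own level, going from B3LYP-D3(BJ)/def2-SVP to ωB97M-V/def2-TZVP//B3LYP-D3(BJ)/def2-SVP, in electronic energy in the gas phase, raises the barrier, counted from the minimum at the reactant end of the path, by 7.5 kcal/mol.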